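`O=C1CC[N+:8](=[CH2:6])[N-:5]1.CCC[CH:4]=[CH2:2]>>CCC[C@H:4]1[CH2:6][N:8]2CCC(=O)[N:5]2[CH2:2]1`

`O=C1CC[N+:8](=[CH2:6])[N-:5]1.COC(OC)[CH:4]=[CH2:2]>>COC(OC)[C@H:4]1[CH2:6][N:8]2CCC(=O)[N:5]2[CH2:2]1`

Each of the two reactions drawn here, read from left to right, is a 1,3-dipolar cycloaddition of an azomethine imine to an alkene.

The single change between the two structures lies on C4 of the alkene: the propyl member carries a propyl group there, and the dimethoxymethyl member carries a dimethoxymethyl group, a carbon bearing one hydrogen and two methoxy groups. In each alkene, C4 is the substituted end and C2 is the unsubstituted methylene end. The dipole is identical in both members: a five-membered ring of N5, N8, two methylene carbons and a carbonyl carbon. The carbonyl carbon is bonded to N5, which bears the formal negative charge. N8 bears the formal positive charge and a double bond to the exocyclic methylene carbon C6. In both members, C6-C4 forms and N5-C2 forms, while C6-N8 drops to a single bond and C4-C2 drops to a single bond. The changed group stands directly on C4, an atom that receives a new bond. Each product has two five-membered rings sharing N5 and N8: the original ring of the dipole and a new ring of N5, C2, C4, C6 and N8. In each product, C4 is a stereocentre bearing the propyl or the dimethoxymethyl group.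

The two barriers have the same kind of zero: the separated molecules; every barrier below is an electronic energy in the gas phase; the geometries come from B3LYP-D3(BJ)/def2-SVP for both levels; gaps of 1.0 kcal/mol or less are left uncalled. The propyl member's barrier stands at 7.2 kcal/mol and the dimethoxymethyl member's at 2.9 kcal/mol at B3LYP-D3(BJ)/def2-SVP; the dimethoxymethyl member's is the lower by 4.3 kcal/mol. At B3LYP-D3(BJ)/def2-TZVP the barrier is 11.5 kcal/mol for the propyl member and 8.5 kcal/mol for the dimethoxymethyl member: the dimethoxymethyl member has the lower barrier, by 3.0 kcal/mol. With the change of level the propyl member's barrier moves by +4.3 kcal/mol and the dimethoxymethyl member's by +5.6 kcal/mol; with its sign, as the dimethoxymethyl member's barrier less the propyl member's, the gap reads -4.3 kcal/mol and then -3.0 kcal/mol: a move of 1.3 kcal/mol. Taking the counted pairs of the class together, 105 pairs of 134 reactions, barriers move by 4.7 kcal/mol in the median, gaps by 0.4 kcal/mol, each taken without its sign; in eight of ten pairs the gap moves by 0.8 kcal/mol at most; of the 79 pairs whose gap is called at B3LYP-D3(BJ)/def2-SVP, the order at B3LYP-D3(BJ)/def2-TZVP is the same in 71, the reverse in 1 and too close to call in 7; this pair is among those counted. When a further pair of the class is taken up, the gap at B3LYP-D3(BJ)/def2-TZVP is usually found within 0.8 kcal/mol of the gap at B3LYP-D3(BJ)/def2-SVP; a single barrier is another matter: its median move, 4.7 kcal/mol, is at least twice the gap's, 0.4 kcal/mol; what is counted is what the change of level does to a pair's gap, not the error of either level. With 1.3 kcal/mol, the move of this pair's gap lies beyond the allowance of 0.8 kcal/mol; and the order stands: the lower barrier is the dimethoxymethyl member's at B3LYP-D3(BJ)/def2-SVP and at B3LYP-D3(BJ)/def2-TZVP.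

How often such an estimate holds was counted on some computed cases of the class; for further cases it may hold less often.

Each member's transition state is the endo one; the exo paths are not compared here.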